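How high is the barrier when `CC[C:9](C)=[N+:2]=[N-:5].C[C:7]#[C:1]Br>>CC[C@@:9]1(C)[N:2]=[N:5][C:1](Br)=[C:7]1C` runs, and how far does that barrier differ from one surrounding to another?

Begin with the ring of five atoms in which the bonds change at the saddle point: C9, N2, N5, C1 and C7, taken in that sequence around the ring. Three of them come from the left-hand molecule and two from the right-hand one.

Look at the left-hand molecule. C9 carries an ethyl group and a methyl group and is drawn with a double bond to N2. N2 has a double bond to the terminal atom N5, with a formal plus charge on N2 and a formal minus charge on N5. These three atoms make a chain, a diazo group, with C9 at one end and N5 at the other.

Now the right-hand molecule. C7 and C1 are joined by a triple bond, C7 carries a methyl group and C1 carries a bromine atom. In the drawn product C9 is bonded to C7 and N5 is bonded to C1, so the chain and the triple bond close into a ring. You can read this as a cycloaddition.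

Now count the bonds. Two are new, C9-C7 and N5-C1, and none breaks. C9-N2 drops to a single bond, and C7-C1 drops to a double bond. N2-N5 is drawn double on both sides of the arrow, and the formal charges on N2 and N5 are gone in the product.

Walk round the product to check this: a single bond from C9 to N2, a double bond from N2 to N5, a single bond from N5 to C1, a double bond from C1 to C7, then a single bond back to C9. C9 now has four different neighbours, namely the ethyl group, the methyl group, N2 and C7. The bromine atom stays on C1, and the methyl group stays on C7.

With the structures clear, the height of the barrier is the next question.

Energies are electronic, at B3LYP-D3(BJ)/def2-SVP; the barrier is counted from the complex of the two partners; each number in a solvent rests on single points at the gas-phase geometries and is set against the gas phase; 0.5 kcal/mol or less counts as about the same.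

The calculation gives this step a barrier of 15.0 kcal/mol in the gas phase.

With the conductor-like model, acetonitrile leaves the barrier unchanged to the tenth of a kcal/mol; toluene leaves it unchanged to the tenth of a kcal/mol: both count as about the same as in the gas phase.

With SMD, acetonitrile lowers the barrier by 0.4 kcal/mol; toluene lowers it by 0.2 kcal/mol: both count as about the same as in the gas phase.

For each solvent the two continuum models, the conductor-like one and SMD, give barriers within 0.5 kcal/mol of each other.

The charges are IAO charges.

The labelled atoms are C9, N2 and N5 of the diazo group and C7 and C1 of the triple bond; at them C9-C7 and N5-C1 are new bonds, C9-N2 drops to a single bond and C7-C1 drops to a double bond.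

The labelled atoms bear 0.13 e less charge, whatever its sign, at the transition state than at the reactant end of the path.

Take 100 steps computed alike whose labelled atoms bear over 0.10 e less charge, signs aside, at the transition state: acetonitrile in the conductor-like model lowers the barrier in 31 of them, leaves it about the same in 37 and raises it in 32; this step is among the 37 with about the same barrier; in SMD acetonitrile leaves this step's barrier about the same.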